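`CC[C:5](O)=[O:3].[H]/N=[CH:9]\[CH2:2][NH2:4]`

The bonds to be made and broken, C9-C5, H4-O3, C2-C9 and N4-H4, all run between named atoms of `CC[C:5](O)=[O:3].[H]/N=[CH:9]\[CH2:2][NH2:4]>>[NH:4]=[CH2:2].[H]/N=[CH:9]\[C:5](O)(CC)[OH:3]`. A carbon-carbon bond forms, a hydrogen-oxygen bond forms, a carbon-carbon bond breaks, a hydrogen-nitrogen bond breaks, a carbon-nitrogen single bond becomes a double bond and a carbon-oxygen double bond becomes a single bond: this step and the other members of its class, steps that start from two molecules, taken from a public data set and computed anew, share this pattern of bonds. The class takes in which changing bonds share an atom and leaves out all else in a structure; in size the members go up to 10 non-hydrogen atoms. One reactant is propanoic acid: its carboxyl carbon C5 bears an ethyl group, a hydroxyl group and the doubly bonded oxygen O3. The other is a small open-chain imine with an amino group. Its imine carbon C9 bears one hydrogen and a double bond to a nitrogen that carries hydrogen, and it is joined to the methylene carbon C2. C2 in turn bears the amino nitrogen N4, and H4 is one of the two hydrogens on N4. At the saddle point the six reacting atoms C9, C2, N4, H4, O3 and C5 form a ring. H4 passes from N4 to O3 as N4-H4 breaks and H4-O3 forms. C2-C9 breaks, and C2-N4 rises to a double bond, which gives methanimine. C5-O3 drops to a single bond. In the second product the new bond C9-C5 links the imine carbon to C5, which now bears the ethyl group, two hydroxyl groups and C9. On geometries from B3LYP-D3(BJ)/def2-SVP throughout: electronic energies in the gas phase, with barriers from the separated molecules. 60.8 kcal/mol at B3LYP-D3(BJ)/def2-SVP, 70.5 kcal/mol at ωB97M-V/def2-TZVP: this step's barrier moves by +9.7 kcal/mol between the two. Eight of ten of the 98 steps of its class computed alike show a move between +8.2 kcal/mol and +12.1 kcal/mol, with a median of +10.1 kcal/mol: this step lies inside that span. A next step of this class computed alike: its barrier at B3LYP-D3(BJ)/def2-SVP plus the class's median, give or take 2.0 kcal/mol, is what to expect at ωB97M-V/def2-TZVP: it held in eight of ten or more of these steps. Left as it stands, this step's 60.8 kcal/mol at B3LYP-D3(BJ)/def2-SVP lies 9.7 kcal/mol from its barrier at ωB97M-V/def2-TZVP; once the median is added the distance is 0.4 kcal/mol (the sum: 70.9 kcal/mol): within the allowance. The 98 steps counted include this step.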